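Note to self, the step as drawn: `C/[CH:3]=[CH:5]/[CH:1]=[CH:8]\[C:9](C=O)=[C:6]=O>>C[C@@H:3]1[CH:5]=[CH:1][CH:8]=[C:9](C=O)[C:6]1=O`. Look at what sits on the reacting ends. C3 is the chain end that carries a methyl group and one hydrogen. C6 is the ketene carbon, double-bonded to its oxygen, and next to it stands C9, which bears a formyl group. As drawn, from left to right, this step is a six-electron ring closure of a dienylketene to a cyclohexa-2,4-dienone. The reactant `C/[CH:3]=[CH:5]/[CH:1]=[CH:8]\[C:9](=[C:6]=O)C=O` has its chain running C3, C5, C1, C8, C9, with double bonds between C3 and C5, between C1 and C8, and between C9 and C6. C5 and C9 stand cis across the double bond between C1 and C8, and the methyl group and C1 stand trans across the double bond between C3 and C5. C6-C3 forms as the new bond, joining the methyl-bearing carbon to the ketene carbon. C5-C3 drops to a single bond, C8-C1 drops to a single bond and C6-C9 drops to a single bond. C1-C5 rises to a double bond and C9-C8 rises to a double bond. What is new in `C[C@@H:3]1[CH:5]=[CH:1][CH:8]=[C:9](C=O)[C:6]1=O` is a six-membered carbocycle, with C3 now a stereocentre and C6 a ring ketone carbon. Gas phase, electronic energies, barriers from the reactant at its lowest located minimum; the geometries come from B3LYP-D3(BJ)/def2-SVP. From B3LYP-D3(BJ)/def2-SVP to B3LYP-D3(BJ)/def2-TZVP this step's barrier goes from 9.6 kcal/mol to 11.3 kcal/mol: by +1.7 kcal/mol. For that change the class's median is +1.3 kcal/mol over 115 steps computed alike; eight of ten lie between +0.9 kcal/mol and +1.8 kcal/mol; this step lies inside that span. What carries over to a next step computed alike is the barrier at B3LYP-D3(BJ)/def2-SVP plus the class's median, with an allowance of 0.5 kcal/mol, as an estimate of the barrier at B3LYP-D3(BJ)/def2-TZVP: eight of ten or more of the counted steps lay inside. Taken as it is, this step's barrier at B3LYP-D3(BJ)/def2-SVP misses the one at B3LYP-D3(BJ)/def2-TZVP by 1.7 kcal/mol; once the median is added the distance is 0.4 kcal/mol (the sum: 10.9 kcal/mol): within the allowance. This step is one of the 115 steps counted.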